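`C/[CH:3]=[CH:4]/[CH2:7][O:1]/[CH:8]=[CH:6]/N1CCCC1`

Six atoms carry every change in this step: O1, C7, C4, C3, C6 and C8. In the reactant `C/[CH:3]=[CH:4]/[CH2:7][O:1]/[CH:8]=[CH:6]/N1CCCC1` they lie in an open chain. O1 links the methylene carbon C7 to the vinylic carbon C8, C7 is attached to the C4-C3 double bond, whose outer carbon C3 bears a methyl group, and C8 is doubly bonded to C6, the carbon that bears the pyrrolidine nitrogen. In the product `C[C@H:3]([CH:4]=[CH2:7])[C@@H:6](N1CCCC1)[CH:8]=[O:1]` the chain is joined differently. C6-C3 forms, and O1-C7 breaks. C8-O1 rises to a double bond, the aldehyde carbonyl, and C7-C4 rises to a double bond, the terminal vinyl group. C6-C8 drops to a single bond, and C4-C3 drops to a single bond. C3 and C6 end as adjacent stereocentres. At the saddle point the reacting atoms form a ring of six atoms, and the optimised structure has that ring as a boat.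

The saddle point and the minima on both sides of it were optimised at B3LYP-D3(BJ)/def2-SVP in the gas phase. The three further levels considered are single points on those geometries. A barrier quoted for this rearrangement is thus a barrier at one named level, and two questions are open. By how much does the number differ at each of the other levels? Which sign does each difference carry?

As to convention, energies are given in electronic energy at B3LYP-D3(BJ)/def2-SVP in the gas phase, unless something else is named, and a barrier is counted from the reactant at its lowest located minimum.

The shifts come before the barriers themselves. The nearest change keeps the same functional name with another basis set: going from B3LYP-D3(BJ)/def2-SVP to B3LYP-D3(BJ)/6-31G(d)//B3LYP-D3(BJ)/def2-SVP, in electronic energy in the gas phase, lowers the barrier, counted from the reactant at its lowest located minimum, by 1.5 kcal/mol. Next in the sequence is a differently named level, and going from B3LYP-D3(BJ)/def2-SVP to M06-2X/6-311+G(d,p)//B3LYP-D3(BJ)/def2-SVP, in electronic energy in the gas phase, raises the barrier, counted from the reactant at its lowest located minimum, by 8.3 kcal/mol. For the remaining level, going from B3LYP-D3(BJ)/def2-SVP to PBE0-D3(BJ)/def2-TZVP//B3LYP-D3(BJ)/def2-SVP, in electronic energy in the gas phase, raises the barrier, counted from the reactant at its lowest located minimum, by 2.9 kcal/mol. These statements concern this one saddle point and these levels only; they give no ground for choosing among them.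

How high, then, is the barrier at each level? At the geometry's own level the calculation finds a barrier in electronic energy above the reactant at its lowest located minimum at B3LYP-D3(BJ)/def2-SVP in the gas phase that comes to 21.8 kcal/mol. The single point with the other basis set yields a barrier in electronic energy above the reactant at its lowest located minimum at B3LYP-D3(BJ)/6-31G(d)//B3LYP-D3(BJ)/def2-SVP in the gas phase that comes to 20.3 kcal/mol. The third entry is a barrier in electronic energy above the reactant at its lowest located minimum at M06-2X/6-311+G(d,p)//B3LYP-D3(BJ)/def2-SVP in the gas phase that comes to 30.0 kcal/mol. The fourth is a barrier in electronic energy above the reactant at its lowest located minimum at PBE0-D3(BJ)/def2-TZVP//B3LYP-D3(BJ)/def2-SVP in the gas phase that comes to 24.7 kcal/mol.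

What of the energy between reactant and product? In the same order of levels, the computed values begin with a -10.4 kcal/mol reaction energy in electronic energy between the separate, relaxed molecules of the two sides at B3LYP-D3(BJ)/def2-SVP in the gas phase. Then comes a -13.0 kcal/mol reaction energy in electronic energy between the separate, relaxed molecules of the two sides at B3LYP-D3(BJ)/6-31G(d)//B3LYP-D3(BJ)/def2-SVP in the gas phase. The next single point gives a -14.4 kcal/mol reaction energy in electronic energy between the separate, relaxed molecules of the two sides at M06-2X/6-311+G(d,p)//B3LYP-D3(BJ)/def2-SVP in the gas phase. The series closes with a -12.0 kcal/mol reaction energy in electronic energy between the separate, relaxed molecules of the two sides at PBE0-D3(BJ)/def2-TZVP//B3LYP-D3(BJ)/def2-SVP in the gas phase.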